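What could the forecaster see before any calculation? The forecaster could see the two structures, which bonds change, the level and the medium, but it could see no number of the calculation. You get the same view. Here is the step as drawn: `CCOc1ccc[n:2]c1.C=CC[CH2:7][Cl:5]>>C=CC[CH2:7][n+:2]1cccc(OCC)c1.[Cl-:5]`.

As drawn, from left to right, this step is a Menshutkin-type alkylation of an azine at nitrogen by an alkyl halide.

Partner A is `CCOc1ccc[n:2]c1`, which bears N2, and partner B is `C=CC[CH2:7][Cl:5]`, which bears Cl5 and C7.

Read the drawing with care. Partner A has a ring of six atoms with one nitrogen in it. That nitrogen is N2, and the ethoxy group stands on the ring carbon next but one to N2. Partner B is a chain of four carbons with a double bond at one end. At the other end sits C7, which carries two hydrogens and Cl5. N2-C7 forms and C7-Cl5 breaks, and no other bond changes. On the right of the arrow, N2 carries a formal positive charge and Cl5 stands alone as chloride with a formal negative charge.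

What would somebody make of that with no computer at hand? The forecaster reasoned that the ethoxy group would act on N2 mainly through induction. It judged that N2 would be a moderately good nucleophile. The forecaster thought that C7 would behave like an ordinary primary carbon bearing a chloride, and it reasoned that the double bond would sit too far off to help. Chloride was thought to be a leaving group of middling quality. The forecaster inferred a barrier above the complex of the two partners from these points, and it guessed one figure for that height.

And the saddle point itself? The forecaster pictured C7-Cl5 stretched past its normal length, and it pictured N2-C7 still long. It argued that a neutral pair going over to an ion pair should cost electronic energy, and it concluded that the transition state would be central.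

Now turn to the calculation. What kind of path does it find? The path has a single stage, and the saddle point on it has a single imaginary frequency of 433i cm-1.

Take the bond that breaks, and begin where the calculation has C7-Cl5 at 1.84 Å at the reactant end of the path. The optimised saddle point has C7-Cl5 at 2.31 Å at the transition state. The forecast of 2.35 Å for C7-Cl5 was 0.04 Å too long, which counts as a hit.

What about the bond that forms? The same structure has N2-C7 at 2.24 Å. The forecast of 2.10 Å for N2-C7 was 0.14 Å too short, which counts as a hit. For comparison, the path ends with N2-C7 at 1.48 Å at the product end of the path. The saddle point also carries an angle N2-C7-Cl5 of 164° at the transition state.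

Now for the energies. Unless something else is named, an energy here is an electronic energy at ωB97M-V/def2-TZVP on geometries from B3LYP-D3(BJ)/ma-def2-SVP (with p functions on hydrogen) in a conductor-like polarizable continuum model of acetonitrile, and a barrier is counted from the complex of the two partners; the geometries were optimised in that medium too.

How high is the climb? With the saddle point and the minima on both sides kept as optimised at B3LYP-D3(BJ)/ma-def2-SVP (with p functions on hydrogen), the barrier in electronic energy above the complex of the two partners in a conductor-like polarizable continuum model of acetonitrile comes to 16.2 kcal/mol at B3LYP-D3(BJ)/ma-def2-SVP (with p functions on hydrogen), 18.1 kcal/mol at B3LYP-D3(BJ)/def2-TZVP, 23.5 kcal/mol at M06-2X/def2-TZVP, 23.3 kcal/mol at ωB97X-D/def2-TZVP and 22.7 kcal/mol at ωB97M-V/def2-TZVP. The blind forecast of 22.0 kcal/mol for the barrier in electronic energy above the complex of the two partners at ωB97M-V/def2-TZVP//B3LYP-D3(BJ)/ma-def2-SVP (with p functions on hydrogen) in a conductor-like polarizable continuum model of acetonitrile was 0.7 kcal/mol too low, which counts as a hit.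

And the step as a whole? The calculation comes to a -17.9 kcal/mol reaction energy in electronic energy between the minima at the two ends of the path at ωB97M-V/def2-TZVP//B3LYP-D3(BJ)/ma-def2-SVP (with p functions on hydrogen) in a conductor-like polarizable continuum model of acetonitrile. At this level and between these minima, the forecaster's guess that going over to an ion pair would cost electronic energy does not hold.

What does each partner pay at the saddle point? Here the count runs from the separated molecules: the 1.5 kcal/mol of electronic energy to distort partner A, the 21.2 kcal/mol of electronic energy to distort partner B and the electronic interaction energy of -9.9 kcal/mol between them add up to the barrier of 12.8 kcal/mol in electronic energy above the separated molecules at B3LYP-D3(BJ)/ma-def2-SVP (with p functions on hydrogen) in a conductor-like polarizable continuum model of acetonitrile. One caution: in a basis of this size each partner borrows the other's basis functions once the two are close, which lowers the complex and the transition state by a few kcal/mol against the separated molecules (basis-set superposition). The electronic distortion energy of partner B at B3LYP-D3(BJ)/ma-def2-SVP (with p functions on hydrogen) in a conductor-like polarizable continuum model of acetonitrile, 21.2 kcal/mol, is larger than that of partner A, 1.5 kcal/mol.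

Next, the frontier orbitals of the two partners. The calculation places the HOMO of partner A at -6.6 eV at B3LYP-D3(BJ)/ma-def2-SVP (with p functions on hydrogen) and the LUMO of partner B at -0.3 eV at B3LYP-D3(BJ)/ma-def2-SVP (with p functions on hydrogen). The gap from the HOMO of partner A to the LUMO of partner B at B3LYP-D3(BJ)/ma-def2-SVP (with p functions on hydrogen), 6.4 eV, and the gap from the HOMO of partner B to the LUMO of partner A at B3LYP-D3(BJ)/ma-def2-SVP (with p functions on hydrogen), 6.2 eV, are about the same.

What does the medium contribute? Going from the gas phase to a conductor-like polarizable continuum model of acetonitrile at B3LYP-D3(BJ)/ma-def2-SVP (with p functions on hydrogen), both on the geometries optimised in a conductor-like polarizable continuum model of acetonitrile, in electronic energy, lowers the barrier, counted from the separated molecules, by 4.7 kcal/mol.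

That leaves the bond orders. Bond orders are Wiberg bond orders in the IAO basis, at B3LYP-D3(BJ)/ma-def2-SVP (with p functions on hydrogen). The saddle point has a bond order of 0.27 for N2-C7 at the transition state and a bond order of 0.49 for C7-Cl5. N2-C7 has made 29% of its change in bond order, and C7-Cl5 has made 48% of its change in bond order. The two forming and breaking bonds have made 39% of their change in bond order on average, and the calculation has a synchronicity of 0.75 at the transition state.

On the look of the transition state: the blind forecast that the transition state would be central does not hold: this is an early transition state.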